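Notes to self, so I stop quoting one figure for this step: `COC(=O)C[N+:6](=[CH2:5])[O-:2].FC(F)(F)[CH:7]=[CH2:4]>>COC(=O)C[N:6]1[CH2:5][C@H:7](C(F)(F)F)[CH2:4][O:2]1`.

Bonds to make: C5-C7 and O2-C4, so two bonds form. Nothing is drawn as breaking. C5-N6 drops to a single bond, and C7-C4 drops to a single bond. Reading the atoms round the product: N6 carries the methylene of the ester arm, C7 carries the trifluoromethyl group, and the ring has five members, N6, C5, C7, C4 and O2.

The step drawn here, read from left to right, is a 1,3-dipolar cycloaddition of a nitrone to an alkene.

The saddle point here is the exo one, with the reacting atoms in a ring of five atoms. What do I write down when somebody asks for "the barrier" of it? From which starting point is it counted? How much does it move with the method on the same geometries? And what does the medium do to it?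

Time to fix the convention: here the level is ωB97M-V/def2-TZVP//B3LYP-D3(BJ)/def2-SVP in the gas phase, energies are told in electronic energy and a barrier is measured from the separated molecules, save where something else is named. The exo saddle point has a barrier that comes to 8.1 kcal/mol above the separated molecules, in electronic energy at ωB97M-V/def2-TZVP//B3LYP-D3(BJ)/def2-SVP in the gas phase.

That count starts from the partners apart. They also form a complex at the reactant end of the path, and that minimum is a zero of its own. Counted from there, the same saddle point has a barrier that comes to 12.1 kcal/mol above the complex of the two partners, in electronic energy at ωB97M-V/def2-TZVP//B3LYP-D3(BJ)/def2-SVP in the gas phase.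

How far apart do the two zeros lie at the level used for the geometries? Counted from the complex of the two partners the barrier in electronic energy at B3LYP-D3(BJ)/def2-SVP in the gas phase is 6.9 kcal/mol higher than counted from the separated molecules. Keep basis-set superposition in mind: with a double-zeta basis, partners that sit close use each other's basis functions, so the complex and the saddle point both come out a few kcal/mol too low relative to the separated molecules.

Next variable: the method, with the structures held fixed. What does each level give for this saddle point? On the geometries optimised at B3LYP-D3(BJ)/def2-SVP, the saddle point's and those of the minima on both sides, the barrier in electronic energy above the separated molecules in the gas phase comes to 2.5 kcal/mol at B3LYP-D3(BJ)/def2-SVP, 5.9 kcal/mol at PBE0-D3(BJ)/def2-TZVP, 8.3 kcal/mol at ωB97X-D/6-311+G(d,p), 10.2 kcal/mol at ωB97X-D/def2-TZVP and 8.1 kcal/mol at ωB97M-V/def2-TZVP.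

Now each shift against the geometry's own level, one at a time. Set against B3LYP-D3(BJ)/def2-SVP, PBE0-D3(BJ)/def2-TZVP//B3LYP-D3(BJ)/def2-SVP raises the barrier, counted from the separated molecules, by 3.4 kcal/mol; both barriers are in electronic energy in the gas phase. Next, set against B3LYP-D3(BJ)/def2-SVP, ωB97X-D/6-311+G(d,p)//B3LYP-D3(BJ)/def2-SVP raises the barrier, counted from the separated molecules, by 5.8 kcal/mol; both barriers are in electronic energy in the gas phase. Last of the three, set against B3LYP-D3(BJ)/def2-SVP, ωB97X-D/def2-TZVP//B3LYP-D3(BJ)/def2-SVP raises the barrier, counted from the separated molecules, by 7.7 kcal/mol; both barriers are in electronic energy in the gas phase.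

The medium comes at the end of the list. There are two solvents here, with two continuum models each, and I keep each solvent's pair in one line. Going from the gas phase to a conductor-like polarizable continuum model of toluene at B3LYP-D3(BJ)/def2-SVP, in electronic energy, raises the barrier, counted from the separated molecules, by 1.9 kcal/mol, and going from the gas phase to the SMD (solvation model based on density) continuum model of toluene at B3LYP-D3(BJ)/def2-SVP, in electronic energy, raises the barrier, counted from the separated molecules, by 1.7 kcal/mol. Going from the gas phase to a conductor-like polarizable continuum model of acetonitrile at B3LYP-D3(BJ)/def2-SVP, in electronic energy, raises the barrier, counted from the separated molecules, by 3.7 kcal/mol, and going from the gas phase to the SMD (solvation model based on density) continuum model of acetonitrile at B3LYP-D3(BJ)/def2-SVP, in electronic energy, raises the barrier, counted from the separated molecules, by 2.8 kcal/mol.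

Where does the step lead? The path has a reaction energy that comes to -28.8 kcal/mol between the minima at the two ends of the path, in electronic energy at B3LYP-D3(BJ)/def2-SVP in the gas phase. The path also has a reaction energy that comes to -34.4 kcal/mol between the minima at the two ends of the path, in electronic energy at ωB97M-V/def2-TZVP//B3LYP-D3(BJ)/def2-SVP in the gas phase.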